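Student: What happens in `CC1C=[N:2][C:4](=O)[CH:7]=[C:5]1O>>CC1C=[N:2][C:5]1(O)[CH:7]=[C:4]=O`, and how far is the barrier of such a step corrected?

Tutor: The bond to make is C5-N2 and the bond to break is C4-N2. What changes in this step is this: a carbon-nitrogen bond forms, a carbon-nitrogen bond breaks, a carbon-carbon single bond becomes a double bond and a carbon-carbon double bond becomes a single bond; the class of this step holds steps that start from one molecule, taken from two public data sets and computed anew, that share one pattern of such changes with it. The class takes in which changing bonds share an atom and leaves out all else in a structure; in size the members go up to 9 non-hydrogen atoms. Start with the reactant, a six-membered ring of five carbons and one nitrogen. N2 has a single bond to C4 and a double bond to a ring carbon with one hydrogen. That carbon is joined to the ring carbon with the methyl group, which is joined in turn to C5. C4 carries a carbonyl oxygen, C7 carries one hydrogen, and C5 carries a hydroxyl group. C5-C7 is the one carbon-carbon double bond in the ring. In the step, C4-N2 breaks and the six-membered ring opens, C5-N2 forms, C5-C7 drops to a single bond, and C4-C7 rises to a double bond. At the saddle point, N2, C4, C7 and C5 form a ring of four atoms. New in the product is a four-membered ring closed by C5-N2. C5 now bears the hydroxyl group and the chain through C7, and C4 ends that chain as a ketene carbon, with double bonds to C7 and to its oxygen.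

Measured from the minimum at the reactant end of the path, the two barriers share one level, B3LYP-D3(BJ)/def2-SVP in the gas phase, which also gave geometries and harmonic frequencies; in this class one molecule passes through the saddle point. The zero-point energy is the vibrational energy left at absolute zero; the saddle point's share less the starting point's is added to the electronic barrier. This step has an electronic barrier of 78.5 kcal/mol; with zero-point energy it stands at 75.5 kcal/mol: a correction of -3.0 kcal/mol. Counted over 165 of the class's steps, the correction has a median of -1.8 kcal/mol; the middle four fifths reach from -2.9 kcal/mol to -1.1 kcal/mol; the step told here lies under that range. To estimate a further step of this class, take 1.8 kcal/mol off its electronic barrier and expect to be within 1.1 kcal/mol, as for at least four in five counted steps. Checked on this step itself: 76.7 kcal/mol from the rule, 75.5 kcal/mol from the calculation, a distance of 1.2 kcal/mol, outside the margin.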